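`c1cc([C@@H:6]2[CH:5]=[CH:2][CH2:9][N:8]=[N:1]2)co1`

What happens to the loss of nitrogen from this ring when the 3-furyl group on C6 is swapped for a 2-fluorophenyl group?

Good question, and the drawings take you a long way before any number is needed. The two reactants are `[CH:2]1=[CH:5][C@@H:6](c2ccoc2)[N:1]=[N:8][CH2:9]1` and `Fc1ccccc1[C@H:6]1[CH:5]=[CH:2][CH2:9][N:8]=[N:1]1`. Both are six-membered rings. Walk round either ring and you meet C6, C5, C2, C9, N8 and N1, with a double bond between C5 and C2 and another between N8 and N1. C9 is a plain methylene carbon. C6 carries one hydrogen and the varied group, and nothing else differs between the two molecules. The change therefore sits directly on a reacting atom. C6-N1 breaks, and C9-N8 breaks in the same step. The two nitrogens leave as `N#N`. The four carbons stay behind as a diene, `[CH2:9]=[CH:2]/[CH:5]=[CH:6]\c1ccoc1` in the 3-furyl case and `[CH2:9]=[CH:2]/[CH:5]=[CH:6]\c1ccccc1F` in the other, where C6-C5 and C2-C9 rise to double bonds and C5-C2 drops to a single bond.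

A forecaster with only these drawings would look hard at C6. The forecaster reasoned that whatever builds up at C6 during the stretching could spread into the attached ring. It expected the 3-furyl group to lie flat against the forming double bond and to donate into that carbon at no cost. The ortho fluorine of the other group was expected to push its ring slightly out of that plane. That fluorine should also weaken the ring's help through inductive withdrawal. The forecaster concluded that the 3-furyl member should have the lower barrier, and it guessed a figure for the gap.

Now for the energies: the level is ωB97M-V/def2-TZVP//B3LYP-D3(BJ)/def2-SVP in the gas phase and the energies are given in electronic energy, unless something else is named; a barrier is counted from the reactant at its lowest located minimum. On the ranking of the two members, the blind forecast that the 3-furyl member would have the lower barrier holds: the barrier in electronic energy above the reactant at its lowest located minimum at ωB97M-V/def2-TZVP//B3LYP-D3(BJ)/def2-SVP in the gas phase for the 2-fluorophenyl member, 14.8 kcal/mol, is higher than that for the 3-furyl member, 12.9 kcal/mol. The blind forecast of 1.2 kcal/mol for the gap by which the 3-furyl member would lie below the other, both barriers taken in electronic energy above the reactant at its lowest located minimum at ωB97M-V/def2-TZVP//B3LYP-D3(BJ)/def2-SVP in the gas phase, came out 0.7 kcal/mol too small, which counts as a hit. Going from one group on C6 to the other, the barrier in electronic energy above the reactant at its lowest located minimum at ωB97M-V/def2-TZVP//B3LYP-D3(BJ)/def2-SVP in the gas phase of the 2-fluorophenyl member lies 1.9 kcal/mol above that of the 3-furyl member.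

Next, look inside each transition state. The group stands on C6, and the bond to ask about is C6-N1, then C9-N8 at the methylene end. In the 3-furyl member, C9-N8 at the transition state of the 3-furyl member, 1.72 Å, is shorter than C6-N1, 1.94 Å. Now the other member: C6-N1 at the transition state of the 2-fluorophenyl member, 1.95 Å, is longer than C9-N8, 1.70 Å. The bond orders are of Wiberg's kind, in the IAO basis, at B3LYP-D3(BJ)/def2-SVP. Setting both members next to each other, the two members are about the same in the C6-N1 distance, the C9-N8 distance, the share of its change in bond order that C6-N1 has made and the share of its change in bond order that C9-N8 has made, all at the transition state. As for the position along the path, the transition state is early in both members.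

The step ends in the diene and dinitrogen, and the reaction energy in electronic energy between the separate, relaxed molecules of the two sides at ωB97M-V/def2-TZVP//B3LYP-D3(BJ)/def2-SVP in the gas phase for the 3-furyl member, -39.5 kcal/mol, and that for the 2-fluorophenyl member, -39.3 kcal/mol, are about the same. One more pair of barriers comes from the method that supplied the geometries, and you can judge it for yourself: the barrier in electronic energy above the reactant at its lowest located minimum at B3LYP-D3(BJ)/def2-SVP in the gas phase for the 3-furyl member, 8.5 kcal/mol, is lower than that for the 2-fluorophenyl member, 9.8 kcal/mol.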